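`C[C@@H:6]1[CH:7]=[C:1](C(=O)C(F)(F)F)[CH2:2][N:9]=[N:8]1>>C/[CH:6]=[CH:7]\[C:1](C(=O)C(F)(F)F)=[CH2:2].[N:9]#[N:8]`

`COC(OC)[C:1]1=[CH:7][C@@H:6](C)[N:8]=[N:9][CH2:2]1>>COC(OC)[C:1](/[CH:7]=[CH:6]\C)=[CH2:2].[N:8]#[N:9]`

As drawn, from left to right, either reaction is a retro-Diels-Alder loss of dinitrogen from a 3,6-dihydropyridazine to a diene.

One swap separates the two structures: the group on C1. In the trifluoroacetyl member it is a ketone carbonyl carrying a trifluoromethyl group; in the dimethoxymethyl member it is a single carbon with one hydrogen and two methoxy groups. The rest of the drawing and all the labels are shared.

Each reactant is a six-membered ring with two adjacent nitrogens. Going round it: C1 is double-bonded to C7, C7 is singly bonded to C6, and C6 carries a methyl group and is bonded to N8. N8 is double-bonded to N9, N9 is bonded to the methylene carbon C2, and C2 closes back onto C1.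

Two bonds break in both members, C6-N8 and C2-N9, and no bond forms between atoms that were apart. Then C6-C7 rises to a double bond, C1-C2 rises to a double bond, N8-N9 rises to a triple bond, and C7-C1 drops to a single bond. The varied group sits on C1, which is an end of neither breaking bond but is directly bonded to C2, an end of C2-N9.

The products are dinitrogen, from N8 and N9, and an open-chain diene: C2 is its terminal methylene, C1 keeps the varied group, and C6 keeps the methyl group.

The numbers compared are electronic energies in the gas phase; both levels use one set of geometries, optimised at B3LYP-D3(BJ)/def2-SVP; a barrier means, for both members, the height above the reactant at its lowest located minimum; two barriers that lie 1.0 kcal/mol or less apart count as too close to call.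

The trifluoroacetyl member comes to a barrier of 14.9 kcal/mol at M06-2X/def2-TZVP, the dimethoxymethyl member to one of 16.5 kcal/mol, a gap of 1.6 kcal/mol with the trifluoroacetyl member as the lower.

For the trifluoroacetyl member the barrier at ωB97M-V/def2-TZVP is 16.2 kcal/mol, for the dimethoxymethyl member it is 18.2 kcal/mol: the trifluoroacetyl member has the lower barrier, by 2.0 kcal/mol.

The barriers move by +1.3 kcal/mol for the trifluoroacetyl member and by +1.7 kcal/mol for the dimethoxymethyl member between M06-2X/def2-TZVP and ωB97M-V/def2-TZVP; the gap, the dimethoxymethyl member's barrier less the trifluoroacetyl member's, goes from +1.6 kcal/mol to +2.0 kcal/mol: a move of 0.4 kcal/mol.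

Across 315 counted pairs of 253 reactions in this class, a barrier's move has a median size of 1.1 kcal/mol, a gap's move one of 0.2 kcal/mol, and eight of ten gaps move by no more than 0.3 kcal/mol; the order that is called at M06-2X/def2-TZVP, in 146 pairs, stands at ωB97M-V/def2-TZVP in 133, is turned round in none and is too close to call in 13; the count takes in this pair too.

Should a further pair of this class come up, the gap at M06-2X/def2-TZVP carries over to ωB97M-V/def2-TZVP as it is, within 0.3 kcal/mol in eight cases of ten; the barriers themselves move at least twice as far: 1.1 kcal/mol in the median against 0.2 kcal/mol; these numbers are on the change of level alone, not on how true either level is.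

Worked on this pair: a move of 0.4 kcal/mol, beyond the allowance of 0.3 kcal/mol; the pair's order holds: the trifluoroacetyl member has the lower barrier at M06-2X/def2-TZVP and at ωB97M-V/def2-TZVP.

How often such an estimate holds was counted on some computed cases of the class; for further cases it may hold less often.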